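Which bonds change in the step `C[N:3]1[C:2](=O)[CH2:5][C@H:1]1CC#N>>C[N:3]=[C:2]=O.N#CC[CH:1]=[CH2:5]`, and what does the calculation give for it? The reactant `C[N:3]1[C:2](=O)[CH2:5][C@H:1]1CC#N` is a four-membered ring. In it, a methyl group sits on N3, a carbonyl oxygen on C2, and a cyanomethyl group and one hydrogen on C1, while C5 is a methylene carbon. N3 is bonded to C2 and C1, and C5 is bonded to C2 and C1. C1 is a stereocentre. The step drawn here, read from left to right, is a [2+2] cycloreversion of a beta-lactam to an alkene and an isocyanate. Two bonds break: C5-C2 and C1-N3. The product side joins no new pair of atoms. C5-C1 rises to a double bond in the alkene `[CH2:5]=[CH:1]CC#N`, whose C5 end is a terminal methylene group; C1 is a stereocentre no longer. N3-C2 rises to a double bond in the isocyanate `C[N:3]=[C:2]=O`, where C2 stands between N3 and the oxygen. Each reaction energy is taken between the separate, relaxed molecules of the two sides; the comparison is of electronic energies in the gas phase; the geometries come from B3LYP-D3(BJ)/def2-SVP and stay the same at both levels. This step's reaction energy is 14.5 kcal/mol at B3LYP/def2-SVP and 19.9 kcal/mol at B3LYP-D3(BJ)/def2-SVP: the reaction energy shifts by +5.4 kcal/mol. Among the 46 steps counted for this class, the shift has a median of +5.2 kcal/mol, eight of ten from +4.4 kcal/mol to +6.2 kcal/mol; this step, one of those counted, lies inside that span. On a further step of the class, the estimate of the reaction energy at B3LYP-D3(BJ)/def2-SVP is the value at B3LYP/def2-SVP plus 5.2 kcal/mol, allowing 1.0 kcal/mol (how far the span above reaches from its median); such a margin covers the move from one level to the other and says nothing of the error left at the second. Applied to this step, the rule turns 14.5 kcal/mol into 19.7 kcal/mol (plus 5.2 kcal/mol), against 19.9 kcal/mol at B3LYP-D3(BJ)/def2-SVP; the difference, 0.2 kcal/mol, is inside the margin.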